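`Fc1ccc([C:4]#[N+:5][CH2-:3])cc1.CN(C)C(=O)[C:8]#[CH:2]`

What joins to what when these two molecules meet, and what does the reaction energy of the step come to?

Start at the reacting atoms, as drawn: a para-fluorophenyl group sits on C4 of the one molecule and a dimethylamide group on C8 of the other: `Fc1ccc([C:4]#[N+:5][CH2-:3])cc1.CN(C)C(=O)[C:8]#[CH:2]>>CN(C)C(=O)[C:8]1=[CH:2][CH2:3][N:5]=[C:4]1c1ccc(F)cc1`. As drawn, from left to right, this step is a 1,3-dipolar cycloaddition of a nitrile ylide to an alkyne.

On the left stand two molecules. The ylide has a chain of three atoms: C4, carrying the aryl ring, is triple-bonded to N5, and N5 is bonded to C3, a methylene end. N5 carries the formal plus charge and C3 the formal minus charge. The alkyne has its carbon-carbon triple bond between C8 and C2; C8 bears the carbonyl carbon of the amide, and C2 is the terminal carbon, with one hydrogen.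

On the right stands one molecule, neutral as drawn, with a five-membered ring of four carbons and one nitrogen. Two bonds are new. C4-C8 forms between the carbon with the aryl ring and the carbon with the amide. C3-C2 forms between the methylene end and the terminal alkyne carbon. No link between two atoms is gone from the drawing. C8-C2 drops to a double bond, and the triple bond at C4 stands in the product as a double bond to N5.

Everything here is at B3LYP-D3(BJ)/def2-SVP in the gas phase, the geometries and harmonic frequencies too; in this class two molecules become one; for both reaction energies the reactant side's energy is taken off the product side's: a difference between the separate, relaxed molecules of the two sides. The electronic reaction energy of this step, -94.6 kcal/mol, becomes -89.1 kcal/mol with zero-point energy: the correction amounts to +5.5 kcal/mol. The correction is a change in zero-point energy, the energy that every vibration keeps even at absolute zero: two molecules end as one, so free motion has turned into further vibrations, and the product side holds more zero-point energy. Over all 22,029 computed steps in which two molecules become one, whatever their class, none larger than 28 non-hydrogen atoms, the middle one of the corrections is +4.5 kcal/mol; four in five stay between +3.4 kcal/mol and +5.6 kcal/mol; a step of an unknown class can go by this: add 4.5 kcal/mol to its electronic reaction energy, give or take 1.1 kcal/mol. That margin comes from the classes counted, most of them cycloadditions, and holds less often outside them. Narrowed to this class (296 counted steps) the median correction is +5.7 kcal/mol and four in five fall between +5.4 kcal/mol and +6.4 kcal/mol; the step told here stands inside that range. The reaction energy with zero-point energy of a further step of this class is estimated by its electronic reaction energy plus 5.7 kcal/mol, the margin being 0.7 kcal/mol, as far as that range reaches from the median; both margins are on the correction between the two kinds of energy, neither on the level's own error. Worked on this step, the rule by the count of molecules gives -90.1 kcal/mol; computed: -89.1 kcal/mol; 1.0 kcal/mol apart, inside the count's margin of 1.1 kcal/mol. The class's rule, worked likewise: -94.6 kcal/mol plus 5.7 kcal/mol gives -88.9 kcal/mol, 0.2 kcal/mol from the computed -89.1 kcal/mol, inside the class's margin of 0.7 kcal/mol; the nearer estimate is the class's.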